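The bonds to be made and broken are named by the labels of the reaction `Cl/[CH:6]=[CH:1]/[CH:9]=[CH2:5].N#C[C:2]#[C:8]C#N>>N#C[C:2]1=[C:8](C#N)[C@H:6](Cl)[CH:1]=[CH:9][CH2:5]1`. The step drawn here, read from left to right, is a Diels-Alder reaction with an alkyne as the dienophile. Two bonds form, C5-C2 and C6-C8, and no bonded pair of atoms comes apart. The diene is a chlorobutadiene, an open chain of four carbons in the sequence C6, C1, C9, C5, with the double bonds C1-C6 and C5-C9 joined through the single bond C9-C1. Its end C6 carries a chlorine atom and one hydrogen, and its other end C5 is a methylene group. The dienophile is dicyanoacetylene, whose triple bond C2-C8 has a cyano group on each of its two carbons. The single product is a six-membered carbocycle with the ring sequence C2, C8, C6, C1, C9, C5. C1-C6 and C5-C9 each drop to a single bond, and C9-C1 rises to a double bond. C2-C8 is drawn as a double bond in the ring. C5 is a ring methylene group, and C6 is a stereocentre with the configuration as drawn. A reaction energy is the difference between the separate, relaxed molecules of the two sides; the comparison is of electronic energies in the gas phase; the geometries come from B3LYP-D3(BJ)/def2-SVP and stay the same at both levels. From B3LYP-D3(BJ)/def2-SVP to B3LYP-D3(BJ)/def2-TZVP this step's reaction energy goes from -64.8 kcal/mol to -59.3 kcal/mol: the reaction energy shifts by +5.5 kcal/mol. In this class, with 121 steps counted, the median shift is +5.7 kcal/mol, with eight of ten between +4.9 kcal/mol and +8.3 kcal/mol; this step is among those counted and lies inside that span. On a further step of the class, add 5.7 kcal/mol to the value at B3LYP-D3(BJ)/def2-SVP, and the result estimates its reaction energy at B3LYP-D3(BJ)/def2-TZVP, give or take 2.6 kcal/mol, as far as that span reaches from the median; that margin is on the change of level alone. Applied to this step, the rule turns -64.8 kcal/mol into -59.1 kcal/mol (plus 5.7 kcal/mol), where B3LYP-D3(BJ)/def2-TZVP gives -59.3 kcal/mol, 0.2 kcal/mol away, inside the margin.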